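`CC(C)(C)OC(=O)[CH:3]=[N+:7]=[N-:6].CS[CH:2]=[CH2:9]`

Two new bonds have to be made: C3-C9 forms and N6-C2 forms. No bond is broken outright. The partners are the diazo ester `CC(C)(C)OC(=O)[CH:3]=[N+:7]=[N-:6]` and the vinyl sulfide `CS[CH:2]=[CH2:9]`, and the ring they give is `CS[C@@H:2]1[N:6]=[N:7][C@@H:3](C(=O)OC(C)(C)C)[CH2:9]1`.

What can be read off the drawings? In the diazo compound C3 carries the ester group and is doubly bonded to N7, which bears the formal positive charge; N6 at the end bears the formal negative charge. In the alkene C2 carries the methylthio group and C9 is the methylene end. C3 joins C9 and N6 joins C2, so the product ring holds five atoms: C2, N6, N7, C3 and C9. Within it, C3-N7 drops to a single bond and C9-C2 drops to a single bond. The reacting atoms form a ring of five atoms at the saddle point as well, with the ester carbonyl group turned s-trans to the reacting double bond beside it.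

Three things are open. Do the bonds change in a single sweep or in separate phases? Where on the way does the transition state lie? How high is it?

Two conventions are needed to follow the path. On the words for bonding, by bond order is meant the Wiberg bond order in the IAO basis, by charge the IAO charge. On energies, unless something else is named, an energy here is an electronic energy at B3LYP-D3(BJ)/def2-SVP in the gas phase, and a barrier is counted from the complex of the two partners.

Take the shape of the path as the opening question. According to the calculation, along the path the bonds change in one stage.

Now to the reactant end, where the thing to look at is the gap between the carbon atoms C3 and C9 and the gap between N6 and C2. There, 24% into the stretch of the path in which the bonds change, the electronic energy at B3LYP-D3(BJ)/def2-SVP in the gas phase stands at 18.7 kcal/mol above the complex of the two partners; C3-C9 is 2.33 Å long (bond order 0.20), N6-C2 is 2.41 Å long (0.16).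

Where does the top of the profile stand? In the computed profile the transition state lies at 39% of the stretch of the path in which the bonds change, and judged by how far the bond changes have come, the transition state is early.

How high is that top? The path itself has a barrier in electronic energy above the complex of the two partners at B3LYP-D3(BJ)/def2-SVP in the gas phase that comes to 21.6 kcal/mol. A single-point energy on the same geometries gives a barrier in electronic energy above the complex of the two partners at ωB97M-V/def2-TZVP//B3LYP-D3(BJ)/def2-SVP in the gas phase that comes to 23.5 kcal/mol.

How far along does each new bond pass the midpoint of its change? For the carbon-carbon bond, C3-C9 reaches half of its change at 45% of the stretch of the path in which the bonds change. For the nitrogen-carbon bond, N6-C2 reaches half of its change at 52% of that stretch.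

What remains is the product end. The same two distances are the ones to watch, now as ring bonds of the five-membered heterocycle, and the energy is to be set against that of the complex. Close to the end, 97% into the stretch of the path in which the bonds change, the electronic energy at B3LYP-D3(BJ)/def2-SVP in the gas phase stands at 12.4 kcal/mol below the complex of the two partners; C3-C9 is 1.57 Å long (bond order 0.95), N6-C2 is 1.67 Å long (0.87).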